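The step is drawn as `Cc1cc(C2CC2)c[n:3][c:7]1[N:6]=[N+:5]=[N-:9]>>Cc1cc(C2CC2)c[n:3]2[c:7]1[n:6][n:5][n:9]2`. The azide group sits on C7 through N6, and the chain runs on through N5 to the terminal N9. N9 carries the formal negative charge and N5 the formal positive one. C7 has two ring neighbours: the ring nitrogen N3 and a carbon that bears a methyl group. The other neighbour of N3 is an unsubstituted ring carbon, and the ring atom beyond it carries the cyclopropyl group.

What must change? N9 has to bond to N3, and in the product N3-N9 is a new bond. A ring closes through N3, C7, N6, N5 and N9. The original ring stays, with N3 and C7 now shared by both rings. The methyl group and the cyclopropyl group stay on their carbons, and the product as drawn has no formal charges. As drawn, from left to right, this step is an azide-tetrazole ring closure.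

Where does the energy profile of this step come from? The saddle point and the minima on both sides were optimised at B3LYP-D3(BJ)/def2-SVP, and that level serves as the reference. Each other level is a single point on those structures. Here the level is B3LYP-D3(BJ)/def2-SVP in the gas phase, energies are told in electronic energy and a barrier is measured from the reactant at its lowest located minimum, save where something else is named.

Two questions are open, taken one basis set and then one functional at a time. What does B3LYP-D3(BJ)/def2-TZVP do to the barrier of this step? And what does ωB97X-D/def2-TZVP do to it?

For the first of these, with B3LYP-D3(BJ)/def2-SVP as the reference, B3LYP-D3(BJ)/def2-TZVP//B3LYP-D3(BJ)/def2-SVP moves the barrier, counted from the reactant at its lowest located minimum, by no more than 0.1 kcal/mol, in electronic energy in the gas phase: the two values count as about the same. For the second, with B3LYP-D3(BJ)/def2-SVP as the reference, ωB97X-D/def2-TZVP//B3LYP-D3(BJ)/def2-SVP gives a barrier, counted from the reactant at its lowest located minimum, that is 1.3 kcal/mol higher, in electronic energy in the gas phase.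

How high, then, is the barrier itself at each of these levels? In the calculation, the barrier in electronic energy above the reactant at its lowest located minimum in the gas phase, always with the saddle point and the minima on both sides as optimised at B3LYP-D3(BJ)/def2-SVP, comes to 20.4 kcal/mol at B3LYP-D3(BJ)/def2-SVP, 20.3 kcal/mol at B3LYP-D3(BJ)/def2-TZVP and 21.7 kcal/mol at ωB97X-D/def2-TZVP.

Where does the product lie against the reactant at each level? The calculation finds a reaction energy that comes to -0.1 kcal/mol between the reactant and the product, each at its lowest located minimum, in electronic energy at B3LYP-D3(BJ)/def2-SVP in the gas phase. Beside it stands a reaction energy that comes to -0.4 kcal/mol between the reactant and the product, each at its lowest located minimum, in electronic energy at B3LYP-D3(BJ)/def2-TZVP//B3LYP-D3(BJ)/def2-SVP in the gas phase. The third value is a reaction energy that comes to -5.0 kcal/mol between the reactant and the product, each at its lowest located minimum, in electronic energy at ωB97X-D/def2-TZVP//B3LYP-D3(BJ)/def2-SVP in the gas phase.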